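How high is the barrier when this ring moves? Turn to the drawing: `c1(ccc(CN(C([C@]2(c3ccc(Cl)c(c3)Cl)[C@@H](C2)[CH2:4][N:3]2[CH2:1][CH2:7][N:2](S(=O)(=O)N(C)C)[CH2:6][CH2:5]2)=O)C)cc1)F`. Read the moving part, C5-C6-N2-C7-C1-N3, and you have walked round a piperazine ring, with N2 and N3 facing each other across it. N2 carries a sulfonyl group ending in dimethylamino. N3 carries C4, a methylene leading to a cyclopropane that bears a dichlorophenyl ring and an amide, whose nitrogen holds a methyl and a fluorobenzyl group. The step is a piperazine ring moving out of its chair. In the chair, C4 on N3 is equatorial. From the chair the ring moves to a twist-boat. Both energies and geometries were obtained with OrbMol v2 (a neural network potential).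

The forecaster, given the drawing and the motion alone, took the saturated carbocycle as a reference and adjusted it for the nitrogens. The crest on the way to the twist form had to be half-chair-like, with several ring torsions nearly eclipsed, and the nitrogens, carrying lone pairs in place of hydrogens, seemed to offer fewer eclipsing contacts and to keep that crest a little lower than in the all-carbon ring. N2, under its strongly electron-withdrawing sulfamoyl group, looked flattened and soft, able to absorb some torsional strain as the ring moved. The sulfonyl group seemed likely to stay near the mean ring plane at little cost. N3 was read as a basic amine whose methylene C4 began equatorial and became pseudo-equatorial or isoclinal, paying a small gauche penalty from C1 and C5. The cyclopropane with its aryl and amide groups lay beyond C4 and could swing away, adding little. The forecaster settled on a twist-boat clearly above the chair, a crest well above that again, and a shallow reverse barrier.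

What was the calculation taught to copy? The potential aims to copy ωB97M-V with def2-TZVPD. Now take the height you asked about. The scale is gas-phase electronic energy, from the starting form. The ring crosses an 8.0 kcal/mol barrier. The path started from one initial conformer. The forecast of 9.5 kcal/mol for the barrier turned out 1.5 kcal/mol too high. The second minimum sits 3.8 kcal/mol above the first. On end minus start the forecaster offered 5.2 kcal/mol, which is 1.4 kcal/mol too high. Coming back, the ring pays 4.2 kcal/mol for the reverse step. How far does the ring pucker? At the top the ring's puckering amplitude comes to 0.61 Å; it is 0.58 Å in the chair and 0.74 Å in the twist-boat. And how do the nitrogens respond? The angle sum at N2 is about 350° in the chair, 359° at the top and about 355° in the twist-boat. The sum of the three bond angles at N3 is about 335° in the chair, 331° at the top and about 335° in the twist-boat. The step stops before the inverted chair, which was not computed.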